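`[H]/N=[CH:6]/[C@@H:1](N)[N:3](O)[NH2:7]`

An amino group and one hydrogen sit on C1, a hydroxyl group sits on N3, and C6, joined to C1, carries one hydrogen and a doubly bonded imine nitrogen: `[H]/N=[CH:6]/[C@@H:1](N)[N:3](O)[NH2:7]>>N/[CH:1]=[N:3]\O.[H]/N=[CH:6]/[NH2:7]`. Its class: steps of two public data sets, computed anew, in which bonds between the same elements form, break and change their order in the same pattern. The reactant `[H]/N=[CH:6]/[C@@H:1](N)[N:3]([NH2:7])O` is a single open-chain molecule with two carbon atoms, four nitrogen atoms and one oxygen atom. C1 is a stereocentre, its four neighbours being hydrogen, the amino nitrogen, C6 and N3. N3 has three single bonds, to C1, to the hydroxyl oxygen and to N7, and this joins two nitrogen atoms directly in a hydrazine unit that also bears the hydroxyl group. N7 is a terminal amino nitrogen with two hydrogens. C6 is the imine carbon, bound to C1 by a single bond.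

Reading across the arrow, one molecule becomes two, and four bonds among the labelled atoms change. C1-C6 breaks. N3-N7 breaks. N7-C6 forms. C1-N3 rises to a double bond. No hydrogen changes its atom, and the amino group on C1, the hydroxyl oxygen on N3 and the imine nitrogen on C6 keep their bonds as drawn. At the saddle point the reacting atoms C1, C6, N7 and N3 form a ring of four atoms. Of the two products, `N/[CH:1]=[N:3]\O` is new in its carbon-nitrogen double bond between C1 and N3, with an amino group and a hydrogen on C1 and a hydroxyl group on N3; `[H]/N=[CH:6]/[NH2:7]` is new in the bond between C6 and N7, which gives C6 an amino group beside its imine nitrogen.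

Geometries from B3LYP-D3(BJ)/def2-SVP; on them electronic energies in the gas phase, barriers from the minimum at the reactant end of the path. Between M06-2X/def2-TZVP and ωB97M-V/def2-TZVP this step's barrier moves by -1.4 kcal/mol: from 71.9 kcal/mol to 70.5 kcal/mol. For that change the class's median is -1.0 kcal/mol over 48 steps computed alike; eight of ten lie between -1.9 kcal/mol and 0.0 kcal/mol; this step lies inside that span. For a next step of this class computed alike: add the class's median to the barrier at M06-2X/def2-TZVP and allow for 1.0 kcal/mol: in eight of ten or more of these steps the sum lay that near the barrier at ωB97M-V/def2-TZVP. For this step too the sum came within the allowance: 70.9 kcal/mol, 0.4 kcal/mol from its barrier at ωB97M-V/def2-TZVP; with nothing added the two barriers lie 1.4 kcal/mol apart; this step is one of the 48 steps counted.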